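We start with what all four paths share. On the board stand `CC(C)/[CH:4]=[S+:8]/[O-:7]` and `CS(=O)(=O)[C:6](C)=[CH2:9]`. One partner has a carbon-sulfur double bond, C4-S8, with the isopropyl group on C4 and O7 on S8; as drawn, S8 carries the formal positive charge and O7 the formal negative one. The other partner has a carbon-carbon double bond, C6-C9, with a methyl group and the methylsulfonyl group on C6 and a methylene end at C9.

Whichever way these two meet, C4 and O7 each pick up one alkene carbon. C4-S8 drops to a single bond, C6-C9 drops to a single bond, and a ring of five atoms closes through C4, S8, O7, C6 and C9.

The fork lies in which alkene carbon goes where. If the substituted carbon C6 goes to oxygen, the new bonds are C4-C9 and O7-C6: `CC(C)/[CH:4]=[S+:8]/[O-:7].CS(=O)(=O)[C:6](C)=[CH2:9]>>CC(C)[C@@H:4]1[S:8][O:7][C@:6](C)(S(C)(=O)=O)[CH2:9]1`. If C6 goes to carbon, the new bonds are C4-C6 and O7-C9: `CC(C)/[CH:4]=[S+:8]/[O-:7].CS(=O)(=O)[C:6](C)=[CH2:9]>>CC(C)[C@@H:4]1[S:8][O:7][CH2:9][C@:6]1(C)S(C)(=O)=O`. We call these the oxygen connection and the carbon connection. Each of them comes in an endo and an exo form, and that gives us four paths with four products: the endo substituted carbon at oxygen path to `CC(C)[C@H]1C[C@@](C)(S(C)(=O)=O)OS1`, the endo substituted carbon at carbon path to `CC(C)[C@@H]1SOC[C@]1(C)S(C)(=O)=O`, the exo substituted carbon at oxygen path to `CC(C)[C@@H]1C[C@@](C)(S(C)(=O)=O)OS1`, and the exo substituted carbon at carbon path to `CC(C)[C@H]1SOC[C@]1(C)S(C)(=O)=O`.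

That leaves us several open questions. How long are the new bonds at each transition state? Which barrier goes with which connection? Does the choice of endo or exo make a difference? Before we go on, we fix one convention: by bond order is meant the Wiberg bond order in the IAO basis, by charge the IAO charge, at B3LYP-D3(BJ)/def2-SVP.

Let us walk to each saddle point in turn. All four hold the reacting atoms in a ring of five atoms. The optimised structure has C4-C9 at 2.13 Å and O7-C6 at 2.25 Å at the transition state of the endo substituted carbon at oxygen path. Swapping the two alkene carbons, we come to C4-C6 at 2.39 Å and O7-C9 at 1.88 Å at the transition state of the endo substituted carbon at carbon path. In the exo forms we find C4-C9 at 2.13 Å and O7-C6 at 2.26 Å at the transition state of the exo substituted carbon at oxygen path. The remaining path shows C4-C6 at 2.37 Å and O7-C9 at 1.91 Å at the transition state of the exo substituted carbon at carbon path.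

How high does each of these saddle points stand? Unless something else is named, an energy here is an electronic energy at ωB97M-V/def2-TZVP on geometries from B3LYP-D3(BJ)/def2-SVP in the gas phase, and a barrier is counted from the separated molecules. The calculation comes to a barrier of 14.8 kcal/mol in electronic energy above the separated molecules at ωB97M-V/def2-TZVP//B3LYP-D3(BJ)/def2-SVP in the gas phase on the endo substituted carbon at oxygen path. Next on the board we write a barrier of 16.4 kcal/mol in electronic energy above the separated molecules at ωB97M-V/def2-TZVP//B3LYP-D3(BJ)/def2-SVP in the gas phase on the endo substituted carbon at carbon path. Beside it goes a barrier of 14.7 kcal/mol in electronic energy above the separated molecules at ωB97M-V/def2-TZVP//B3LYP-D3(BJ)/def2-SVP in the gas phase on the exo substituted carbon at oxygen path. And we complete the set with a barrier of 15.7 kcal/mol in electronic energy above the separated molecules at ωB97M-V/def2-TZVP//B3LYP-D3(BJ)/def2-SVP in the gas phase on the exo substituted carbon at carbon path.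

Now we set the two forms of the oxygen connection side by side: the barrier in electronic energy above the separated molecules at ωB97M-V/def2-TZVP//B3LYP-D3(BJ)/def2-SVP in the gas phase of the endo substituted carbon at oxygen path and that of the exo substituted carbon at oxygen path lie 0.1 kcal/mol apart, which counts as about the same. The exo substituted carbon at oxygen path and the endo substituted carbon at oxygen path lie too close to name a winner. Across the two connections, the barrier in electronic energy above the separated molecules at ωB97M-V/def2-TZVP//B3LYP-D3(BJ)/def2-SVP in the gas phase on the exo substituted carbon at oxygen path, 14.7 kcal/mol, is lower than that on the endo substituted carbon at carbon path, 16.4 kcal/mol. Within the carbon connection, the barrier in electronic energy above the separated molecules at ωB97M-V/def2-TZVP//B3LYP-D3(BJ)/def2-SVP in the gas phase on the exo substituted carbon at carbon path, 15.7 kcal/mol, and that on the endo substituted carbon at carbon path, 16.4 kcal/mol, are about the same. Over all four paths we have a range of 1.7 kcal/mol between the lowest and the highest value of the barrier in electronic energy above the separated molecules at ωB97M-V/def2-TZVP//B3LYP-D3(BJ)/def2-SVP in the gas phase in the series.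

What sets the transition states apart? We take one question at a time. Where does each one lie along its path? For the oxygen connection, the transition state of the endo substituted carbon at oxygen path is early, and the transition state of the exo substituted carbon at oxygen path is early. For the carbon connection, the transition state of the exo substituted carbon at carbon path is early, and the transition state of the endo substituted carbon at carbon path is central.

Which new bond has come further on the oxygen connection? In the endo form, C4-C9 is further along than O7-C6 at the transition state of the endo substituted carbon at oxygen path. In the exo form, C4-C9 is further along than O7-C6 at the transition state of the exo substituted carbon at oxygen path.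

Then the charges. We go back to O7, the atom with the formal negative charge in the drawn reactant. What does it carry at each saddle point? In rising order of the charge on O7 at the transition state: the exo substituted carbon at oxygen path, -0.75 e, and the endo substituted carbon at oxygen path, -0.74 e, about the same; the exo substituted carbon at carbon path, -0.65 e, and the endo substituted carbon at carbon path, -0.64 e, about the same. And the two alkene carbons? We take the exo form of each connection. On the oxygen side the calculation finds a charge of -0.30 e on C9 at the transition state of the exo substituted carbon at oxygen path and a charge of -0.13 e on C6. On the carbon side we have a charge of -0.30 e on C6 at the transition state of the exo substituted carbon at carbon path and a charge of -0.16 e on C9.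

That leaves the four rings at the far end of the paths. How do they stand against the separated partners? We finish the board with the computed values, in rising order of the reaction energy in electronic energy between the separate, relaxed molecules of the two sides at ωB97M-V/def2-TZVP//B3LYP-D3(BJ)/def2-SVP in the gas phase: the exo substituted carbon at oxygen path, -38.7 kcal/mol, and the endo substituted carbon at oxygen path, -37.9 kcal/mol, about the same; the exo substituted carbon at carbon path, -34.4 kcal/mol; the endo substituted carbon at carbon path, -31.2 kcal/mol.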